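First I read the drawings. The trifluoromethoxy member is `COC(=O)[N-:7][N+:8](C)=[CH2:2].FC(F)(F)OC[C:3]#[CH:6]>>COC(=O)[N:7]1[N:8](C)[CH2:2][CH:6]=[C:3]1COC(F)(F)F`. The 3-furyl member is `COC(=O)[N-:7][N+:8](C)=[CH2:2].c1cc(C[C:3]#[CH:6])co1>>COC(=O)[N:7]1[N:8](C)[CH2:2][CH:6]=[C:3]1Cc1ccoc1`. Both share one dipole, `[CH2:2]=[N+:8](C)[N-:7]C(=O)OC`. It has an ester group on N7, a methyl group on N8 and a methylene end at C2. The partner is a terminal alkyne. C6 is its bare end and carries hydrogen, and C3 carries the chain. Two bonds form: C2-C6 and N7-C3. N7, N8, C2, C6 and C3 then make up the ring of the product.

One thing differs. A methylene is joined to C3, and on that methylene sits either a trifluoromethoxy group or a 3-furyl ring. I fix the place. The changed group stands on no atom that gains a bond, but on a neighbour of one. One saturated carbon lies between it and C3.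

The forecaster reasoned that the effect of the group would travel mainly by induction through that carbon. The forecaster expected the dipole to act as the electron-rich partner. Its filled orbital should meet the empty orbital of the alkyne. A trifluoromethoxy group should pull density from C3 through the methylene and should lower that empty orbital. The furylmethyl unit would offer no such activation. A contact between the furan ring and the dipole might give back a small part of the difference. The forecaster concluded that the trifluoromethoxy member would have the lower barrier and named a size for the gap.

Now the energies. What follows is electronic energy at ωB97M-V/def2-TZVP on geometries from B3LYP-D3(BJ)/def2-SVP in the gas phase, with each barrier counted from the separated molecules, wherever nothing else is named. The blind forecast that the trifluoromethoxy member would have the lower barrier holds: the barrier in electronic energy above the separated molecules at ωB97M-V/def2-TZVP//B3LYP-D3(BJ)/def2-SVP in the gas phase for the 3-furyl member, 5.3 kcal/mol, is higher than that for the trifluoromethoxy member, 3.0 kcal/mol. On the size of the gap, the blind forecast of 1.5 kcal/mol for the gap by which the trifluoromethoxy member would lie below the other, both barriers taken in electronic energy above the separated molecules at ωB97M-V/def2-TZVP//B3LYP-D3(BJ)/def2-SVP in the gas phase, came out 0.8 kcal/mol too small, which counts as a hit. Set side by side, the barrier in electronic energy above the separated molecules at ωB97M-V/def2-TZVP//B3LYP-D3(BJ)/def2-SVP in the gas phase of the 3-furyl member lies 2.3 kcal/mol above that of the trifluoromethoxy member.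

Next I look inside each transition state. Bond orders are Wiberg bond orders in the IAO basis and charges are IAO charges, at B3LYP-D3(BJ)/def2-SVP. The transition state is early in both members. The two members are about the same in the mean share of their change in bond order that the two forming bonds have made, the charge on C2, the charge on N7 and the synchronicity, all at the transition state.

That leaves the two alkyne carbons, and I take them in turn. I begin at C3. The chain hangs there, one carbon from the changed group. The charge on C3 at the transition state of the 3-furyl member, 0.04 e, is more positive than that at the transition state of the trifluoromethoxy member, 0.01 e. Then C6, the bare end of the alkyne. The charge on C6 at the transition state of the 3-furyl member, -0.28 e, is more negative than that at the transition state of the trifluoromethoxy member, -0.25 e.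

Where does the step end? The reaction energy in electronic energy between the separate, relaxed molecules of the two sides at ωB97M-V/def2-TZVP//B3LYP-D3(BJ)/def2-SVP in the gas phase for the trifluoromethoxy member, -70.5 kcal/mol, and that for the 3-furyl member, -70.0 kcal/mol, are about the same.

One comparison remains. The barrier in electronic energy above the separated molecules at B3LYP-D3(BJ)/def2-SVP in the gas phase for the 3-furyl member, -0.7 kcal/mol, is higher than that for the trifluoromethoxy member, -2.2 kcal/mol.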